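Student: Which bonds change in `C[C@:9]12C[C@@H]([N+](=O)[O-])[C@H:4]([N:5]=[N:6]1)[N:2]=[N:3]2>>C[C:9]1=[N:6][N:5]=[CH:4][C@H]([N+](=O)[O-])C1.[N:2]#[N:3]`, and what can this step tell me about a further one?

Tutor: Two bonds have to break, C9-N3 and N2-C4, and they lie at the two ends of one bridge of the reactant. The step drawn here, read from left to right, is a retro-Diels-Alder loss of dinitrogen from the bicyclic adduct of an azine and an alkene. The reactant `C[C@:9]12C[C@@H]([N+](=O)[O-])[C@H:4]([N:5]=[N:6]1)[N:2]=[N:3]2` is a bicycle with two bridgehead atoms, C9 and C4, joined by three bridges. One bridge is N3 and N2, double-bonded to each other; a second is N6 and N5, also double-bonded to each other; the third is two carbons, a methylene group on C9 and a carbon bearing the nitro group on C4. C9 also carries a methyl group, and C4 a hydrogen. On the product side stand two molecules. One is `[N:2]#[N:3]`, the dinitrogen built from N2 and N3, whose N3-N2 bond rises to a triple bond. The other is `C[C:9]1=[N:6][N:5]=[CH:4][C@H]([N+](=O)[O-])C1`, a single six-membered ring with a methyl group and a nitro group as its substituents. No bond joins two atoms that were unbonded in the reactant. In that ring, C9-N6 rises to a double bond, C4-N5 rises to a double bond, and N5-N6 drops to a single bond.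

One set of geometries, optimised at B3LYP-D3(BJ)/def2-SVP, serves both levels; reaction energies are differences between the separate, relaxed molecules of the two sides; the energies are electronic, in the gas phase. The reaction energy of this step is -39.2 kcal/mol at B3LYP/def2-SVP, -34.3 kcal/mol at B3LYP-D3(BJ)/def2-SVP; that is a shift of +4.9 kcal/mol. Within the class, over 538 counted steps, the shift has its median at +5.4 kcal/mol; +4.8 kcal/mol to +5.9 kcal/mol holds eight of ten; this step, one of those counted, lies inside that span. On a further step of the class, add 5.4 kcal/mol to its reaction energy at B3LYP/def2-SVP to estimate the one at B3LYP-D3(BJ)/def2-SVP, with a margin of 0.6 kcal/mol (how far the span above reaches from its median); it is the shift's spread that the margin measures: how near either level comes to the true value is another matter. Worked on this step, -39.2 kcal/mol plus 5.4 kcal/mol makes -33.8 kcal/mol; the calculation at B3LYP-D3(BJ)/def2-SVP has -34.3 kcal/mol; 0.5 kcal/mol apart, inside the margin.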